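What could the forecaster see, and what stayed hidden from it? It saw the structures, the bonds that change, the level and the medium, and it saw no number of the calculation. The step as drawn is `C[N+:2](C)(C)[N-:9][C:5](=[O:1])[c:4]1ccc(C#N)cc1>>C[N:2](C)C.N#Cc1cc[c:4]([N:9]=[C:5]=[O:1])cc1`. The step drawn here, read from left to right, is a Curtius-type rearrangement of an N-acyl aminimide, the carbon group passing from the acyl carbon to nitrogen as the tertiary amine leaves.

What can anyone read off this drawing? N2 carries three methyl groups and a formal positive charge, and N9 beside it carries a formal negative charge. N9 is bonded to the carbonyl carbon C5, and C5 holds O1 and the ring carbon C4. The ring has a cyano group para to C4. On the right stand the free amine and a ring that holds N9 directly on C4, with N9, C5 and O1 joined in the cumulated isocyanate. C4-N9 forms, while C4-C5 and N9-N2 break. Three things remain to be known: how high the step stands, how long the changing bonds are at the saddle point, and how far along those bonds are there.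

The forecaster pictured one transition state in which C4 would bridge C5 and N9. It reasoned that the departing amine would leave N9 short of electrons and that the ring would then migrate to it. The forecaster reasoned that the cyano group should slow the step, because it should draw density from a ring expected to donate into that nitrogen. It thought that a good neutral leaving group should help, and that a reactant already somewhat destabilised should also lower the hill. The forecaster judged the barrier by weighing these effects against each other. The forecaster expected C4-C5 to be stretched but still partly bonded at the saddle point. It expected C4-N9 to be the longer of the two, because it pictured C4 sitting closer to the carbon it leaves than to the nitrogen it approaches. The forecaster reasoned that the migration would be partway along while the leaving group would be mostly gone, and it concluded that the transition state would be central.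

Before any height can mean something, its terms have to be fixed: the level is ωB97M-V/def2-TZVP//B3LYP-D3(BJ)/def2-SVP in the gas phase and the energies are given in free energy (low modes after Grimme, 1 atm), unless something else is named; a barrier is counted from the minimum at the reactant end of the path. How high is the step, then? The calculation arrives at a barrier in free energy (low modes after Grimme, 1 atm) above the minimum at the reactant end of the path at ωB97M-V/def2-TZVP//B3LYP-D3(BJ)/def2-SVP in the gas phase that comes to 35.6 kcal/mol. The blind forecast of 30.0 kcal/mol for the barrier in free energy (low modes after Grimme, 1 atm) above the minimum at the reactant end of the path at ωB97M-V/def2-TZVP//B3LYP-D3(BJ)/def2-SVP in the gas phase came out 5.6 kcal/mol too low. And what lies at the far end of the path? The step carries a -25.8 kcal/mol reaction energy in free energy (low modes after Grimme, 1 atm) between the minima at the two ends of the path at ωB97M-V/def2-TZVP//B3LYP-D3(BJ)/def2-SVP in the gas phase.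

Now the geometry, beginning with the bond to the carbonyl carbon. The optimised structures have C4-C5 measuring 1.51 Å at the reactant end of the path and C4-C5 measuring 1.66 Å at the transition state. The forecast of 1.85 Å for C4-C5 came out 0.19 Å too long. What of the new bond to nitrogen? The computed path has C4-N9 measuring 1.39 Å at the product end of the path and C4-N9 measuring 1.87 Å at the transition state. The forecast of 2.05 Å for C4-N9 came out 0.18 Å too long. And the nitrogen-nitrogen bond? Here the structures give N9-N2 measuring 1.46 Å at the reactant end of the path and N9-N2 measuring 2.16 Å at the transition state.

Lengths of unlike bonds need a common scale. Charges are IAO charges and bond orders are Wiberg bond orders in the IAO basis, at B3LYP-D3(BJ)/def2-SVP. The saddle point carries a C4-N9 bond order of 0.40 at the transition state, a C4-C5 bond order of 0.59 and an N9-N2 bond order of 0.27. Around C5 there stand a C5-N9 bond order of 1.64 and a C5-O1 bond order of 1.67. Where does the charge sit meanwhile? The amine nitrogen carries 0.17 e on N2 at the reactant end of the path and -0.10 e on N2 at the transition state, and its neighbour carries -0.47 e on N9 at the reactant end of the path and -0.32 e on N9 at the transition state.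

How far has each bond come? C4-N9 stands at 36% of its change in bond order, and C4-C5 stands at 39% of its change in bond order. N9-N2 stands at 72% of its change in bond order. N9-N2 is further along than C4-N9 at the transition state, and at the transition state, N9-N2 is further along than C4-C5. Is there any break in the path? Along the path the bonds change in one stage, with a synchronicity of 0.77 at the transition state. On average the three forming and breaking bonds stand at 49% of their change in bond order at the transition state. The blind forecast that the transition state would be central holds: the saddle point is central.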